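In `Cl[C:8]#[N+:1][N-:2]c1ccccc1` a chlorine sits on the carbon C8 and a phenyl group on the nitrogen N2, with the nitrogen N1 between them; N1 is drawn with a formal plus charge and N2 with a formal minus charge. In `O=C[CH:7]=[CH2:5]` a formyl group sits on C7, and the other alkene carbon, C5, is a methylene end. The termini C8 and N2 can each bond to either alkene carbon. Each of the two possible products holds a five-membered ring.

One way is the path called substituted carbon at nitrogen, `Cl[C:8]#[N+:1][N-:2]c1ccccc1.O=C[CH:7]=[CH2:5]>>O=C[C@@H:7]1[N:2](c2ccccc2)[N:1]=[C:8](Cl)[CH2:5]1`: C8-C5 forms, N2-C7 forms, and the formyl-bearing carbon ends up bonded to N2. The other way is the path called substituted carbon at carbon, `Cl[C:8]#[N+:1][N-:2]c1ccccc1.O=C[CH:7]=[CH2:5]>>O=C[C@@H:7]1[C:8](Cl)=[N:1][N:2](c2ccccc2)[CH2:5]1`: C8-C7 forms, N2-C5 forms, and the formyl-bearing carbon ends up bonded to C8, which keeps its chlorine. In both products C5-C7 drops to a single bond and C8-N1 drops from a triple to a double bond.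

From the structures alone the forecaster reasoned that C8 would hold the larger share of the filled frontier orbital, because the phenyl group would delocalize the lone-pair density of N2 into its ring. It reasoned that the empty frontier orbital of the alkene would have its largest lobe on C5. Matching the large lobes should join C8 to C5 and N2 to C7; the forecaster mistakenly held that the rival pairing would have to bring the small lobes together, when on this picture it would join each large lobe to a small one. The forecaster expected that the substituted carbon at nitrogen path would have the lower barrier. It argued that the chlorine would even out the two termini and that the aldehyde would be a modest polarizer, and it expected a gap toward that path with no dramatic split.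

Throughout, barriers are counted from the separated molecules; unless something else is named they are given in electronic energy, in the gas phase, at ωB97M-V/def2-TZVP//B3LYP-D3(BJ)/def2-SVP. As to the order of the two paths, the blind forecast that the substituted carbon at nitrogen path would have the lower barrier holds: the barrier in electronic energy above the separated molecules at ωB97M-V/def2-TZVP//B3LYP-D3(BJ)/def2-SVP in the gas phase on the substituted carbon at nitrogen path, -1.2 kcal/mol, is lower than that on the substituted carbon at carbon path, 0.7 kcal/mol. The blind forecast of 2.5 kcal/mol for the gap by which the substituted carbon at nitrogen path would lie below the other, both barriers taken in electronic energy above the separated molecules at ωB97M-V/def2-TZVP//B3LYP-D3(BJ)/def2-SVP in the gas phase, came out 0.6 kcal/mol too large, which counts as a hit.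

In the calculation, the barrier in electronic energy above the separated molecules at ωB97M-V/def2-TZVP//B3LYP-D3(BJ)/def2-SVP in the gas phase of the substituted carbon at nitrogen path lies 1.9 kcal/mol below that of the substituted carbon at carbon path. On these numbers, the substituted carbon at nitrogen path is favoured over the substituted carbon at carbon path, of the paths computed.

What differs between the two transition states? In each, the formyl group is s-trans to the reacting C5-C7 double bond, and on the substituted carbon at carbon path the reacting atoms form a ring of five atoms. For the analysis of these structures, charges are IAO charges and bond orders are Wiberg bond orders in the IAO basis, at B3LYP-D3(BJ)/def2-SVP. The transition state is early in both paths. For the two new bonds of one path, C8-C5 has made 17% of its change in bond order at the transition state of the substituted carbon at nitrogen path, and N2-C7 has made 9% of its change in bond order. On the rival path, C8-C7 has made 17% of its change in bond order at the transition state of the substituted carbon at carbon path, and N2-C5 has made 20% of its change in bond order. N2-C5 and C8-C7 are about equally far along at the transition state of the substituted carbon at carbon path.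

The charges give a second view of the same structures. The carbon atoms of the two new bonds carry -0.07 e on C8 at the transition state of the substituted carbon at nitrogen path, -0.25 e on C5 and -0.19 e on C7. On the rival path the same atoms carry -0.05 e on C8 at the transition state of the substituted carbon at carbon path, -0.24 e on C5 and -0.19 e on C7. For the nitrogen terminus, the charge on N2 at the transition state of the substituted carbon at carbon path, -0.17 e, and that at the transition state of the substituted carbon at nitrogen path, -0.15 e, are about the same.

Turning to the two products, the reaction energy in electronic energy between the separate, relaxed molecules of the two sides at ωB97M-V/def2-TZVP//B3LYP-D3(BJ)/def2-SVP in the gas phase on the substituted carbon at carbon path, -72.1 kcal/mol, and that on the substituted carbon at nitrogen path, -73.0 kcal/mol, are about the same. The same two transition states can also be read at the level of their geometry optimisation. The barrier in electronic energy above the separated molecules at B3LYP-D3(BJ)/def2-SVP in the gas phase on the substituted carbon at carbon path, -2.9 kcal/mol, is higher than that on the substituted carbon at nitrogen path, -5.9 kcal/mol.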